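The forecaster looked at `N1(C2=C(C[C@H]([N:5](CCC[CH2:8][Br:4])[C@@H]2c2ccccc2)C(=O)OC)Cc2c1cccc2)C>>c1c(cccc1)[C@@H]1C2N(c3ccccc3CC=2C[C@H]([N+:5]12CCC[CH2:8]2)C(OC)=O)C.[Br-:4]` and pictured the ring nitrogen N5 reaching for the far carbon of its own chain, with bromide leaving from the back side. What happens here is a displacement of bromide by an amine of the same chain, which closes a ring. In the reactant, C8 closes a four-carbon chain on N5 and carries Br4. N5-C8 forms and C8-Br4 breaks. The product carries a new five-membered ring and a positive charge, with bromide apart.

The forecaster reasoned that charge would separate as N5 attacked and that the bromide would be held mainly by its attraction to the developing ammonium centre. It expected this to push the transition state late, with the carbon-bromine bond well stretched and the new nitrogen-carbon bond fairly advanced. It thought the ring closure would freeze only a few rotors, so the free energy barrier should stay close to the electronic one. The forecaster reasoned that the short tether would keep N5, C8 and Br4 from lying in a straight line, at some cost in energy. It also judged that the ester group on a neighbouring carbon would lower the donating power of N5. The forecaster then guessed a figure for the barrier and a length for each changing bond at the saddle point.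

Here the calculation takes over. The source of energies and coordinates is OrbMol v2, which is a neural network potential. Counting starts at the starting minimum, in gas-phase free energy (Grimme's treatment of low modes, 298 K, 1 atm), unless noted.

The ring closure costs a barrier of 29.4 kcal/mol. The blind forecast of 24.0 kcal/mol for the barrier lies 5.4 kcal/mol under the calculated value. Setting product against reactant, this step shows a 9.6 kcal/mol reaction energy from the first minimum to the last, with the products still together as an ion pair. One starting conformer underlies the barrier.

Now the bonds. The Wiberg bond orders are those of GFN2-xTB. The saddle point carries N5-C8 with a bond order of 0.35 in the transition state and C8-Br4 with a bond order of 0.52. Turning to the bond that breaks, the computed structure shows C8-Br4 at 1.95 Å at the reactant end of the path, and the saddle point shows a C8-Br4 length of 2.54 Å at the saddle point. The guess of 2.60 Å for C8-Br4 is 0.06 Å longer than the calculated value. The forming bond shows N5-C8 of length 1.51 Å at the product end of the path, and beside it stands an N5-C8 distance of 2.01 Å at the saddle point. The guess of 2.10 Å for N5-C8 is 0.09 Å longer than the calculated value. The potential imitates ωB97M-V in def2-TZVPD. The reaction energy is uphill only because nothing solvates the ions in the gas phase: in a polar solvent such a ring closure runs downhill, to the ammonium salt.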